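A: How high is the barrier for `C[CH:6]=[C:2](O)O.[H]/N=[C:9](/C)[NH2:1]>>[H]/N=[C:9](/C)[CH:6](C)[C:2](O)(O)[NH2:1]`, and how much does that number depend on the level of theory?

B: Start with the bonds. C9-C6 forms, N1-C2 forms, C9-N1 breaks, and C2-C6 drops to a single bond. Now read the drawing atom by atom. C9 begins with its methyl group, its double bond to the other nitrogen and a single bond to N1; in the product it holds the same methyl group and the same double bond, with C6 in the place of N1. N1 now sits on C2, which carries its two hydroxyl groups as well. C6 keeps its methyl group and its hydrogen. Two molecules become one.

At the saddle point the reacting atoms C9, C6, C2 and N1 form a ring of four atoms. That saddle point and the minima on both sides were optimised at B3LYP-D3(BJ)/def2-SVP in the gas phase; every other level here is a single point on those structures. So three questions are open: how high is the barrier at the geometry's own level, what do the other levels give for the same structures, and by how much does each differ?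

Energies are given in electronic energy at B3LYP-D3(BJ)/def2-SVP in the gas phase, unless something else is named, and a barrier is counted from the separated molecules. The geometry's own level gives a barrier in electronic energy above the separated molecules at B3LYP-D3(BJ)/def2-SVP in the gas phase that comes to 49.6 kcal/mol. The single point that keeps the basis set yields a barrier in electronic energy above the separated molecules at B3LYP/def2-SVP//B3LYP-D3(BJ)/def2-SVP in the gas phase that comes to 57.4 kcal/mol. The single point with another functional and another basis set comes out with a barrier in electronic energy above the separated molecules at ωB97M-V/def2-TZVP//B3LYP-D3(BJ)/def2-SVP in the gas phase that comes to 52.9 kcal/mol.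

How far does each single point lie from the geometry's own number? In electronic energy in the gas phase, the change from B3LYP-D3(BJ)/def2-SVP to B3LYP/def2-SVP//B3LYP-D3(BJ)/def2-SVP raises the barrier, counted from the separated molecules, by 7.9 kcal/mol. For the other single point, in electronic energy in the gas phase, the change from B3LYP-D3(BJ)/def2-SVP to ωB97M-V/def2-TZVP//B3LYP-D3(BJ)/def2-SVP raises the barrier, counted from the separated molecules, by 3.3 kcal/mol.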